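What does exchanging the dimethylcarbamoyl group for a pentafluorophenyl group on the aldehyde do to its cycloaddition with the nitro diene `C=C/C=C/[N+](=O)[O-]`? The dimethylcarbamoyl member has the aldehyde `CN(C)C(=O)CC=O`, and the pentafluorophenyl member has the aldehyde `O=CCc1c(F)c(F)c(F)c(F)c1F`. The reaction of the dimethylcarbamoyl member, as drawn, is `O=[N+]([O-])/[CH:8]=[CH:2]/[CH:3]=[CH2:4].CN(C)C(=O)C[CH:6]=[O:9]>>CN(C)C(=O)C[C@H:6]1[CH2:4][CH:3]=[CH:2][C@@H:8]([N+](=O)[O-])[O:9]1`. In the diene, the nitro group sits on C8, which is bonded to C2, and C3 carries the methylene end C4. In the aldehyde, C6 is double-bonded to O9 and carries one hydrogen and a methylene carbon. That methylene carbon bears the varied group, which therefore sits one carbon away from C6. Two bonds form, C4-C6 and C8-O9, and they close a six-membered ring of O9, C6, C4, C3, C2 and C8. C6-O9 drops to a single bond, C2-C8 drops to a single bond, C4-C3 drops to a single bond and C3-C2 rises to a double bond.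

From these structures the forecaster reasoned that the nitro group would make the diene accept density from the aldehyde. It reasoned that a group feeding the aldehyde should help the reaction and that a group drawing density away should hinder it. The forecaster judged that the amide nitrogen would leave the dimethylcarbamoyl group only mildly withdrawing. The amide oxygen was expected to offer electrostatic help near the reacting carbonyl. The forecaster expected the pentafluorophenyl ring to pull density inductively from the carbonyl and to weaken its donor ability. The forecaster concluded that the dimethylcarbamoyl member would have the lower barrier, and it guessed how wide the gap would be.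

Here the level is ωB97M-V/def2-TZVP//B3LYP-D3(BJ)/def2-SVP in the gas phase, energies are told in electronic energy and a barrier is measured from the separated molecules, save where something else is named. The blind forecast that the dimethylcarbamoyl member would have the lower barrier holds: the barrier in electronic energy above the separated molecules at ωB97M-V/def2-TZVP//B3LYP-D3(BJ)/def2-SVP in the gas phase for the pentafluorophenyl member, 25.9 kcal/mol, is higher than that for the dimethylcarbamoyl member, 23.3 kcal/mol. On the size of the difference, the blind forecast of 2.0 kcal/mol for the gap by which the dimethylcarbamoyl member would lie below the other, both barriers taken in electronic energy above the separated molecules at ωB97M-V/def2-TZVP//B3LYP-D3(BJ)/def2-SVP in the gas phase, came out 0.6 kcal/mol too small, which counts as a hit. In the calculation, the barrier in electronic energy above the separated molecules at ωB97M-V/def2-TZVP//B3LYP-D3(BJ)/def2-SVP in the gas phase of the pentafluorophenyl member lies 2.6 kcal/mol above that of the dimethylcarbamoyl member.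

For the transition states, the bond orders are of Wiberg's kind, in the IAO basis and the charges are IAO charges, at B3LYP-D3(BJ)/def2-SVP. C6 is the reacting atom beside the carbon that bears the varied group. The bond to ask about is C4-C6, set against C8-O9. At the transition state of the dimethylcarbamoyl member, C4-C6 is further along than C8-O9, and C4-C6 is further along than C8-O9 at the transition state of the pentafluorophenyl member. Beyond these two bonds, the transition state is central in both members. The two members are about the same in the share of its change in bond order that C4-C6 has made, the share of its change in bond order that C8-O9 has made, the charge on C4, the charge on C8 and the charge on C6, all at the transition state. The oxygen O9 carries a charge of -0.46 e on O9 at the transition state of the dimethylcarbamoyl member and a charge of -0.44 e on O9 at the transition state of the pentafluorophenyl member. At the end of the step, the reaction energy in electronic energy between the separate, relaxed molecules of the two sides at ωB97M-V/def2-TZVP//B3LYP-D3(BJ)/def2-SVP in the gas phase for the pentafluorophenyl member, -30.1 kcal/mol, is higher than that for the dimethylcarbamoyl member, -31.6 kcal/mol. Finally, the barrier in electronic energy above the separated molecules at B3LYP-D3(BJ)/def2-SVP in the gas phase for the pentafluorophenyl member, 19.0 kcal/mol, is higher than that for the dimethylcarbamoyl member, 16.3 kcal/mol.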